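The problem concerns the single step `C/[C:8](=[CH:4]/[C-:9]=[NH2+])[N:7](C)[CH3:3]>>C[C:8](/[CH:4]=[C:9](/N)[CH3:3])=[N:7]\C`, in which a methyl group leaves a nitrogen atom and appears on a carbon atom of the same chain. How high is the barrier, and how long are the forming bond C3-C9 and the breaking bond C3-N7 at the transition state? The convention comes next: what follows is electronic energy at B3LYP-D3/TZVP in the gas phase wherever nothing else is named, with each barrier counted from the reactant as the data set optimised it on its own. The energies are the RGD1 data set's own, at B3LYP-D3/TZVP; the set assigned the saddle point to this reaction with a trained classifier and reports no path followed from it at a DFT level; bond orders and charges are ours, at B3LYP-D3(BJ)/def2-SVP on the data set's geometries.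

The solution begins with the drawn structures. In the reactant `C/[C:8](=[CH:4]/[C-:9]=[NH2+])[N:7](C)[CH3:3]`, N7 carries two methyl groups, one of them C3, and is bonded to C8. C8 is drawn with a double bond to C4, and C4 is bonded to C9, which bears a formal negative charge and a double bond to a positively charged amino nitrogen. In the product `C[C:8](/[CH:4]=[C:9](/N)[CH3:3])=[N:7]\C`, C3 sits on C9, and N7 keeps one methyl group. Between the two pictures, C3-C9 forms and C3-N7 breaks. Within the chain, C8-N7 rises to a double bond, C8-C4 drops to a single bond, C9-C4 rises to a double bond, and the bond from C9 to the amino nitrogen drops to a single bond. The atoms C3, N7, C8, C4 and C9 make up a ring of five atoms at the transition state, with the methyl carbon bridging the two termini.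

What kind of transition state should this be? The forecaster reasoned that an alkyl group is a poor migrating group because its carbon must hold two partial bonds with one orbital. It expected both partial bonds to be long for that reason. The forecaster judged the product to be much more stable than the reactant, so it expected the breaking bond to be stretched less than the forming one. The forecaster thought that the amino group would make C9 nucleophilic and that N7 would be a reasonable site to depart from. It nevertheless expected a methyl migration over five centres to be intrinsically costly, so the barrier should not be small.

On the geometry, the calculation gives C3-C9 at 2.23 Å and C3-N7 at 1.97 Å at the transition state. For the forming bond, the forecast of 2.15 Å for C3-C9 came out 0.08 Å too short, which counts as a hit. For the breaking bond, the forecast of 2.02 Å for C3-N7 came out 0.05 Å too long, which counts as a hit.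

How far has each bond changed at the saddle point? A word on definitions is needed here: charges are IAO charges and bond orders are Wiberg bond orders in the IAO basis, at B3LYP-D3(BJ)/def2-SVP on the data set's geometries. The calculation gives C3-C9 with a bond order of 0.45 at the transition state and C3-N7 with a bond order of 0.50. On the share of the change: C3-C9 has made 40% of its change in bond order, and C3-N7 has made 50% of its change in bond order. In the chain the calculation gives C8-N7 with a bond order of 1.55, C8-C4 with a bond order of 1.25 and C9-C4 with a bond order of 1.50. As to the position of the saddle point, this is a central transition state.

The energies remain. For the balance of the two sides the calculation gives a reaction energy of -39.2 kcal/mol in electronic energy at B3LYP-D3/TZVP in the gas phase (between the molecules of the two sides, each as the data set optimised it on its own). For the height of the saddle point it gives a barrier of 50.2 kcal/mol in electronic energy at B3LYP-D3/TZVP in the gas phase (above the reactant as the data set optimised it on its own). On this quantity, the blind forecast of 28.0 kcal/mol for the barrier in electronic energy at B3LYP-D3/TZVP in the gas phase (above the reactant as the data set optimised it on its own) came out 22.2 kcal/mol too low. For the back reaction the calculation gives an 89.4 kcal/mol reverse barrier in electronic energy at B3LYP-D3/TZVP in the gas phase (above the product as the data set optimised it on its own).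

The answer: a barrier of 50.2 kcal/mol in electronic energy at B3LYP-D3/TZVP in the gas phase (above the reactant as the data set optimised it on its own); C3-C9 at 2.23 Å and C3-N7 at 1.97 Å at the transition state.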